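Start with what sits on the reacting atoms. In one partner, `C[C:3]#[N+:2][O-:4]`, C3 carries a methyl group and is joined through N2 to O4, with a plus charge drawn on N2 and a minus charge on O4. In the other partner, `C1CC1[C:6]#[CH:1]`, C6 carries a cyclopropyl ring and C1 carries only a hydrogen, with a triple bond between them. So the two ends of that triple bond look different on the page: one end has a ring on it, the other end is bare.

The two partners can meet in two ways, and each way makes two new bonds. One way runs `C[C:3]#[N+:2][O-:4].C1CC1[C:6]#[CH:1]>>C[c:3]1[n:2][o:4][cH:1][c:6]1C1CC1`. Here C3-C6 forms and O4-C1 forms, giving `Cc1nocc1C1CC1`. This is the substituted carbon at carbon path: the ring carbon bearing the cyclopropyl group is bonded to the ring carbon bearing the methyl group. The other way runs `C[C:3]#[N+:2][O-:4].C1CC1[C:6]#[CH:1]>>C[c:3]1[n:2][o:4][c:6](C2CC2)[cH:1]1`. Here C3-C1 forms and O4-C6 forms, giving `Cc1cc(C2CC2)on1`. This is the substituted carbon at oxygen path: the cyclopropyl group ends up on the ring carbon bonded to oxygen, and the carbon with the hydrogen ends up beside the carbon with the methyl group. Both products are five-membered rings built from the same atoms, and they differ in which end of the triple bond went where.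

What might a chemist make of that fork before any energy is known? The forecaster reasoned that the largest frontier coefficient of the triple bond would sit on C1. It reasoned that the main interaction would pair C3 with C1. The forecaster thought that the methyl group on C3 and the cyclopropyl ring on C6 would get in each other's way on the substituted carbon at carbon path. The forecaster expected that the cyclopropyl ring would have room beside O4 on the substituted carbon at oxygen path. The forecaster expected that the substituted carbon at oxygen path would have the lower barrier. It guessed the size of that gap as well.

Unless something else is named, barriers are counted from the separated molecules and given in electronic energy, in the gas phase, at ωB97M-V/def2-TZVP//B3LYP-D3(BJ)/def2-SVP. The blind forecast that the substituted carbon at oxygen path would have the lower barrier holds: the barrier in electronic energy above the separated molecules at ωB97M-V/def2-TZVP//B3LYP-D3(BJ)/def2-SVP in the gas phase on the substituted carbon at carbon path, 16.8 kcal/mol, is higher than that on the substituted carbon at oxygen path, 15.2 kcal/mol. As for the size of the split, the blind forecast of 2.5 kcal/mol for the gap by which the substituted carbon at oxygen path would lie below the other, both barriers taken in electronic energy above the separated molecules at ωB97M-V/def2-TZVP//B3LYP-D3(BJ)/def2-SVP in the gas phase, came out 0.9 kcal/mol too large, which counts as a hit.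

Now the geometry of the two saddle points. At each one the reacting atoms form a ring of five atoms, and the question is how far apart the atoms of the new bonds stand. The charges are IAO charges and the bond orders are of Wiberg's kind, in the IAO basis, at B3LYP-D3(BJ)/def2-SVP. The saddle point for joining C3 to C6 has 2.23 Å for C3-C6 and 2.30 Å for O4-C1 at the transition state of the substituted carbon at carbon path. C3-C6 and O4-C1 are about equally far along at the transition state of the substituted carbon at carbon path. The saddle point for joining C3 to C1 has 2.20 Å for C3-C1 and 2.44 Å for O4-C6 at the transition state of the substituted carbon at oxygen path. For the pair of saddle points, the transition state is early in both paths.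

Set those two structures against each other on energy. The barrier in electronic energy above the separated molecules at ωB97M-V/def2-TZVP//B3LYP-D3(BJ)/def2-SVP in the gas phase of the substituted carbon at oxygen path lies 1.6 kcal/mol below that of the substituted carbon at carbon path. On these barriers, the substituted carbon at oxygen path is favoured over the substituted carbon at carbon path, of the paths computed.

Charges come next. Each path sends C3 to one end of the triple bond and O4 to the other, so those two atoms are worth reading across the paths. At the carbon that carries the methyl group, the charge on C3 at the transition state of the substituted carbon at carbon path, 0.04 e, and that at the transition state of the substituted carbon at oxygen path, 0.04 e, are about the same. The atom O4 has -0.32 e on O4 at the transition state of the substituted carbon at carbon path and -0.34 e on O4 at the transition state of the substituted carbon at oxygen path. The two carbons of the triple bond swap partners between the paths, so each of them is worth reading at both saddle points. The saddle point for joining C3 to C6 carries -0.07 e on C6 at the transition state of the substituted carbon at carbon path and -0.19 e on C1. The saddle point for joining C3 to C1 carries -0.27 e on C1 at the transition state of the substituted carbon at oxygen path and 0.01 e on C6.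

Then comes the far end of the two paths, the finished rings drawn at the start. For these two products, the reaction energy in electronic energy between the separate, relaxed molecules of the two sides at ωB97M-V/def2-TZVP//B3LYP-D3(BJ)/def2-SVP in the gas phase on the substituted carbon at carbon path, -82.0 kcal/mol, is higher than that on the substituted carbon at oxygen path, -85.9 kcal/mol. For a second reading of the two saddle points, the barrier in electronic energy above the separated molecules at B3LYP-D3(BJ)/def2-SVP in the gas phase on the substituted carbon at oxygen path, 11.2 kcal/mol, is lower than that on the substituted carbon at carbon path, 12.9 kcal/mol.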